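Exam question: in the step `CCC[N:5]1[C@H](C)[CH2:1]1>>CCC[NH+:5]1[C@H](C)[CH-:1]1`, which bonds change, and how large is its barrier? N5-H1 has to be made and C1-H1 has to be broken. The bonds that change in this step: a hydrogen-nitrogen bond forms and a carbon-hydrogen bond breaks; the members of its class, steps that start from one molecule, drawn from two public data sets and recomputed here, share this pattern. Membership goes by the changing bonds and by which of them share an atom, not by what else the molecule bears; the largest member has 9 non-hydrogen atoms. The reactant `CCC[N:5]1[CH2:1][C@H]1C` is a saturated three-membered ring of one nitrogen and two carbons. N5 is the ring nitrogen: it is neutral, has three bonds, all to carbon, and bears the unbranched propyl chain. One of its ring neighbours is C1, a methylene carbon with two hydrogens, of which H1 is one. The other ring neighbour of N5, also bonded to C1, is a stereocentre drawn with one defined configuration; it bears a methyl group and one hydrogen. H1 starts on C1 and ends on N5, and these two atoms are directly bonded, so the hydrogen changes place between neighbours in the ring. In the product `CCC[NH+:5]1[CH-:1][C@H]1C`, N5 now bears the former H1 and carries a formal positive charge, while C1 now bears a single hydrogen and carries a formal negative charge. These opposite formal charges stand on directly bonded atoms, and the molecule as a whole is neutral. B3LYP-D3(BJ)/def2-SVP for energies, geometries and harmonic frequencies alike, an ideal gas at 298.15 K and 1 atm; in this class one molecule passes through the saddle point, and barriers count from the minimum at the reactant end of the path. From electronic to Gibbs free energy a barrier adds three changes: zero-point energy, thermal enthalpy, and entropy times minus the temperature. A correction of -3.3 kcal/mol leads from this step's barrier of 67.4 kcal/mol in electronic energy to 64.1 kcal/mol in free energy. One molecule keeps its translation and nearly all its rotation: the entropy term alone comes to -0.1 kcal/mol. Over 197 counted steps of the class: a median correction of -3.7 kcal/mol, -4.4 kcal/mol to -3.0 kcal/mol for four in five; this step's correction lies inside that range. For a further step of the class: its electronic barrier less 3.7 kcal/mol, margin 0.7 kcal/mol: enough in at least four of five counted steps. What the median correction gives here, 63.7 kcal/mol, misses the computed 64.1 kcal/mol by 0.4 kcal/mol: inside the margin.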